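`COC(=O)c1ccc([C:6](=[O:9])[SiH3:7])cc1>>COC(=O)c1ccc([C:6][O:9][SiH3:7])cc1`

`c1coc([C:6](=[O:9])[SiH3:7])n1>>c1coc([C:6][O:9][SiH3:7])n1`

The pair shown is made of two reactions of a single class: each time, from left to right as drawn, a 1,2-shift of silicon from carbon to oxygen in an acylsilane.

Both reactions share three labelled reacting atoms, C6, O9 and Si7, and one change of bonds. On the left-hand side of the 4-(methoxycarbonyl)phenyl member and of the oxazol-2-yl member stands an acylsilane: C6 is a carbonyl carbon, double-bonded to O9 and singly bonded to Si7, and Si7 carries three hydrogens. On the right-hand side of each stands a molecule in which O9 bridges C6 and Si7. The right-hand side has the bond Si7-O9, which the left-hand side lacks, and Si7-C6 is gone. C6-O9 drops to a single bond. As drawn, C6 on the right-hand side has two bonds, one to O9 and one to the group. That group is what is changed from one member to the other, and on both sides it sits directly on C6, an atom whose bonds change. In the 4-(methoxycarbonyl)phenyl member it is a six-membered carbon ring bearing a methyl ester para to the point of attachment. In the oxazol-2-yl member it is a five-membered ring with one oxygen and one nitrogen, which flank the carbon of attachment.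

Structures are not part of the comparison: reactants and products are those optimised at B3LYP-D3(BJ)/def2-SVP for both levels; reaction energies are ranked with their signs, the more negative being the lower, and not ranked at 1.0 kcal/mol or less apart; one definition serves both members: right-hand side less left-hand side, taken between the reactant and the product, each at its lowest located minimum; only the level changes; the reaction energies stay electronic and in the gas phase.

For the reaction energy at B3LYP/def2-SVP the calculation returns 31.4 kcal/mol for the 4-(methoxycarbonyl)phenyl member and 33.3 kcal/mol for the oxazol-2-yl member: the 4-(methoxycarbonyl)phenyl member is lower in reaction energy by 1.9 kcal/mol.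

At B3LYP-D3(BJ)/def2-SVP the reaction energy of the 4-(methoxycarbonyl)phenyl member is 33.1 kcal/mol and that of the oxazol-2-yl member 34.6 kcal/mol; the two differ by 1.5 kcal/mol, with the 4-(methoxycarbonyl)phenyl member the lower.

The oxazol-2-yl member's reaction energy less the 4-(methoxycarbonyl)phenyl member's equals the energy of an exchange on paper, in which the oxazol-2-yl member's reaction runs forwards and the 4-(methoxycarbonyl)phenyl member's backwards.

The shifts from B3LYP/def2-SVP to B3LYP-D3(BJ)/def2-SVP are +1.7 kcal/mol (the 4-(methoxycarbonyl)phenyl member) and +1.3 kcal/mol (the oxazol-2-yl member); that takes the difference from +1.9 kcal/mol to +1.5 kcal/mol: a change of 0.4 kcal/mol.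

For this class the count runs over 98 pairs, which draw on 80 reactions: signs aside, the median is 2.1 kcal/mol for a reaction energy's shift and 0.3 kcal/mol for a difference's change, and 0.5 kcal/mol bounds the change in eight pairs out of ten; a lower member can be named at B3LYP/def2-SVP in 48 pairs: at B3LYP-D3(BJ)/def2-SVP the same member is lower in 45, the other in none, and the call is too close in 3; this pair was itself counted for the class.

On a further pair from this class, carry the difference at B3LYP/def2-SVP over unchanged; eight times out of ten the difference at B3LYP-D3(BJ)/def2-SVP lies within 0.5 kcal/mol of that; in 45 of the 48 ranked pairs the lower member stays the same; single reaction energies are shifted at least twice as much, 2.1 kcal/mol against 0.3 kcal/mol in the median; agreement between the two settings is counted; the accuracy of either level is a separate matter.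

This pair's own difference changes by 0.4 kcal/mol between the two settings, within the rule's 0.5 kcal/mol; and the 4-(methoxycarbonyl)phenyl member keeps the lower reaction energy from B3LYP/def2-SVP to B3LYP-D3(BJ)/def2-SVP.

How often such an estimate holds was counted on some computed cases of the class; for further cases it may hold less often.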